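`C[N+:2](C)([O-:3])[CH2:1]/[CH:5]=[CH:8]/c1ccco1>>C[N:2](C)[O:3][C@@H:8](c1ccco1)[CH:5]=[CH2:1]`

`C[N+:2](C)([O-:3])[CH2:1]/[CH:5]=[CH:8]/C1CC1>>C[N:2](C)[O:3][C@@H:8](C1CC1)[CH:5]=[CH2:1]`

The pair shown is made of two reactions of a single class: each time, from left to right as drawn, a [2,3]-Meisenheimer rearrangement of an allylic amine oxide.

The single change between the two structures: C8 carries a 2-furyl ring in the 2-furyl member and a cyclopropyl ring in the cyclopropyl member. Left-hand side, both members: an amine oxide with two methyl groups on N2, a formal plus on N2 and a formal minus on O3. N2 is also bonded to C1, C1 to C5, and C5 is double-bonded to C8. Right-hand side, both members: a neutral molecule, its chain running from N2 through O3 to C8, then on to C5 and C1, with C8 now a stereocentre and C1 a terminal methylene. New on the right-hand side: the C8-O3 bond. Gone from it: the C1-N2 bond. C5-C1 rises to a double bond, and C8-C5 drops to a single bond. The changed group sits directly on C8 on each side, so it stands on an atom whose bonds change, the carbon end of the new C8-O3 bond. C5 lies between C8 and C1, so the broken C1-N2 bond stands further off from the group.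

What is compared throughout is the electronic reaction energy in the gas phase; the four numbers rest on the structures optimised at B3LYP-D3(BJ)/def2-SVP; two reaction energies within 1.0 kcal/mol of each other are too close to call; otherwise the more negative one is named as the lower; either member's reaction energy is a difference between the reactant and the product, each at its lowest located minimum: right-hand side less left-hand side.

The reaction energies at B3LYP-D3(BJ)/def2-SVP are -9.2 kcal/mol (the 2-furyl member) and -14.2 kcal/mol (the cyclopropyl member); the cyclopropyl member's reaction energy is the lower of the two, by 5.0 kcal/mol.

At ωB97M-V/def2-TZVP the 2-furyl member shows a reaction energy of -8.6 kcal/mol, the cyclopropyl member one of -12.3 kcal/mol; the cyclopropyl member's reaction energy is the lower of the two, by 3.7 kcal/mol.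

The difference, the cyclopropyl member's reaction energy less the 2-furyl member's, is itself a reaction energy: that of a formal exchange, the cyclopropyl member's reaction run forwards and the 2-furyl member's run backwards.

On going from B3LYP-D3(BJ)/def2-SVP to ωB97M-V/def2-TZVP the reaction energy of the 2-furyl member shifts by +0.6 kcal/mol, the one of the cyclopropyl member by +1.9 kcal/mol; with its sign, the difference is -5.0 kcal/mol before and -3.7 kcal/mol after the change, 1.3 kcal/mol apart.

Within the class (128 counted pairs from 81 reactions), signs aside, the median is 2.7 kcal/mol for a reaction energy's shift and 0.7 kcal/mol for a difference's change, and 1.2 kcal/mol bounds the change in eight pairs out of ten; 81 pairs can be ranked at B3LYP-D3(BJ)/def2-SVP, and at ωB97M-V/def2-TZVP the ranking is unchanged in 63, reversed in none and lost, as too close, in 18; the pairs counted for the class include this pair.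

If a further pair from the class is to be judged, the difference at B3LYP-D3(BJ)/def2-SVP serves as the estimate at ωB97M-V/def2-TZVP, to within 1.2 kcal/mol eight times out of ten; the ranking is kept in 63 of 81 ranked pairs; one reaction energy alone shifts by 2.7 kcal/mol in the median, at least double the 0.7 kcal/mol of a difference; whether either level is right in itself, these counts do not say.

Held against that rule, this pair's difference changes by 1.3 kcal/mol, outside the rule's 1.2 kcal/mol; at B3LYP-D3(BJ)/def2-SVP as at ωB97M-V/def2-TZVP, the lower reaction energy belongs to the cyclopropyl member.

How often such an estimate holds was counted on some computed cases of the class; for further cases it may hold less often.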